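Take the drawing and ask what sits on the reacting atoms: `[CH:3]#[N+:6][O-:8].C=CC(=O)[CH:4]=[CH2:2]>>C=CC(=O)[C@@H:4]1[CH:3]=[N:6][O:8][CH2:2]1`. The step drawn here, read from left to right, is a 1,3-dipolar cycloaddition of a nitrile oxide to an alkene. What does the nitrile oxide bring? C3 carries one hydrogen and is joined to N6, which bears the positive charge, and N6 is joined to O8, which bears the negative charge. And the alkene? It is a ketone with a vinyl group on each side of the carbonyl carbon. In the vinyl group that reacts, C4 carries the carbonyl group directly, and C2 is the methylene end. Which bonds change? You can see two bonds form, C3-C4 and O8-C2. C4-C2 drops to a single bond, and C3-N6, drawn triple on the left, is drawn double on the right. The product is a five-membered ring of C4, C3, N6, O8 and C2, with the carbonyl group on C4, now a stereocentre, and with no formal charge on N6 or O8. Every barrier is taken from the separated molecules; one level serves throughout, B3LYP-D3(BJ)/def2-SVP, and the energies are electronic; no structure was relaxed in a solvent model: each such model acts on the gas-phase geometries as they are. The barrier of this step is 8.6 kcal/mol in the gas phase, 9.4 kcal/mol in a conductor-like polarizable continuum model of toluene, a shift of +0.8 kcal/mol with the change of medium. Taking the 1,540 counted steps of the class together, the barrier shifts by a median of +0.9 kcal/mol, in eight of ten steps by +0.5 kcal/mol to +1.5 kcal/mol; this step is one of the counted; it lies within that span. As for a further step of this class, its barrier in the gas phase plus 0.9 kcal/mol stands for the one in the conductor-like model of toluene; the margin on that is 0.6 kcal/mol, the span's greatest distance from the median; the margin is as wide as the shift scatters in the class and says nothing of a model's accuracy; the margin of this class is larger than half of its median shift (0.6 kcal/mol against 0.9 kcal/mol): in eight of ten counted steps the barrier shifts the same way, by +0.5 kcal/mol at one end and +1.5 kcal/mol at the other. This step's barrier by the rule is 8.6 kcal/mol plus 0.9 kcal/mol, which is 9.5 kcal/mol, and the calculation in the conductor-like model of toluene has 9.4 kcal/mol, so that 0.1 kcal/mol lies between the two, inside the margin; the barrier in the gas phase, left as it is, lies 0.8 kcal/mol from the value computed in the conductor-like model of toluene.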